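Which bonds have to be made and broken in `CC(=O)c1ccc(/[CH:4]=[CH:3]/[CH2:2][N:8]=[N+:9]=[N-:1])cc1>>CC(=O)c1ccc([C@H:4]([CH:3]=[CH2:2])[N:1]=[N+:9]=[N-:8])cc1`?

The bond to be made is N1-C4, and the bond to be broken is N8-C2. As drawn, from left to right, this step is a [3,3]-sigmatropic shift of an allylic azide (Winstein rearrangement).

Let us go through the structures slowly, starting from the reactant. A side chain of three carbons hangs on a benzene ring, and it runs from the ring through C4 and C3 to C2. C4 and C3 are joined by a double bond, and each bears one hydrogen. C2 is a methylene carbon, and it holds the azide through N8. The azide is a chain of three nitrogens, N8, N9 and N1, with a formal plus charge on the middle atom N9 and a formal minus charge on the free end N1. The ring also carries an acetyl group, opposite the side chain, and this group takes no part in the step.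

Now look at the two ends that meet. N1 is the free end of the azide, and C4 is the alkene carbon attached to the ring. As N1-C4 forms, N8-C2 breaks, C2-C3 rises to a double bond and C3-C4 drops to a single bond. N8-N9 and N9-N1 are drawn as double bonds on both sides of the arrow.

In the product, C4 bears hydrogen, the ring, C3 and N1, and it is drawn as a stereocentre. C2 is now the methylene end of a vinyl group, and N8 is the free end of the azide, with the formal minus charge.

Gas phase, electronic energies, barriers from the reactant at its lowest located minimum; the geometries come from B3LYP-D3(BJ)/def2-SVP. -2.8 kcal/mol: by so much this step's barrier moves from B3LYP/def2-SVP, 28.5 kcal/mol, to B3LYP-D3(BJ)/def2-SVP, 25.7 kcal/mol. Of its class 46 steps are computed alike: for them that move has a median of -2.7 kcal/mol, and eight of ten lie between -2.9 kcal/mol and -2.3 kcal/mol: this step lies inside that span. In eight of ten or more of these steps the class's median, added to the barrier at B3LYP/def2-SVP, gave the barrier at B3LYP-D3(BJ)/def2-SVP to within 0.4 kcal/mol: on a next step of the class computed alike allow for that much. For this step too the sum came within the allowance: 25.8 kcal/mol, 0.1 kcal/mol from its barrier at B3LYP-D3(BJ)/def2-SVP; taken as it is, the barrier at B3LYP/def2-SVP misses that at B3LYP-D3(BJ)/def2-SVP by 2.8 kcal/mol; this step is itself among the 46 steps counted.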